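At the reactant end of the path stand two molecules, with every bond still as drawn. One is the diazo compound `[CH2:5]=[N+:4]=[N-:1]`, a chain of three heavy atoms: C5 carries two hydrogens and is joined to N4, and N4 is joined to the terminal N1. N4 bears the formal positive charge and N1 the formal negative one. The other is the alkene `CC(C)(C)O[CH:8]=[C:9](C)C`, whose double bond runs between C8 and C9. C8 carries one hydrogen and, through oxygen, a tert-butoxy group; C9 carries two methyl groups.

As drawn, the step is `[CH2:5]=[N+:4]=[N-:1].CC(C)(C)O[CH:8]=[C:9](C)C>>CC(C)(C)O[C@H:8]1[CH2:5][N:4]=[N:1][C:9]1(C)C`. As drawn, from left to right, this step is a 1,3-dipolar cycloaddition of a diazo compound to an alkene.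

The labels tell which bonds must change. Two bonds form: C5-C8 and N1-C9. C5-N4 drops to a single bond, and C8-C9 drops to a single bond. The product `CC(C)(C)O[C@H:8]1[CH2:5][N:4]=[N:1][C:9]1(C)C` holds a ring of five atoms. In that ring C8 keeps the tert-butoxy group, C9 keeps the two methyl groups, C5 stands between C8 and N4, and N1 stands between N4 and C9.

Following the path needs a common footing for its numbers. What follows is electronic energy at B3LYP-D3(BJ)/def2-SVP in the gas phase, with each barrier counted from the complex of the two partners, wherever nothing else is named. The charges are IAO charges and the bond orders are of Wiberg's kind, in the IAO basis.

The atoms to watch are C5 and C8 on one side, N1 and C9 on the other, the pairs that the new bonds join. How far apart do these pairs stand at the opening of the stretch in which the bonds change? Once 1% of the stretch of the path in which the bonds change lies behind, the electronic energy at B3LYP-D3(BJ)/def2-SVP in the gas phase has come to 14.5 kcal/mol above the complex of the two partners; C5-C8 measures 2.59 Å (bond order 0.06), N1-C9 measures 2.60 Å (0.05).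

Where on the path does the transition state lie? The transition state comes at 35% of the stretch of the path in which the bonds change.

And how high does it stand? In the calculation the climb comes out as a 24.6 kcal/mol barrier above the complex of the two partners, in electronic energy at B3LYP-D3(BJ)/def2-SVP in the gas phase. Beside it stands a 26.0 kcal/mol barrier above the complex of the two partners, in electronic energy at ωB97M-V/def2-TZVP//B3LYP-D3(BJ)/def2-SVP in the gas phase.

How far have the bond changes come at that transition state? Judged by how far the bond changes have come at the transition state, 33% on average (under 40% early, over 60% late), the transition state is early; the per cent of the stretch says where it lies on the way, which is another measure. The path has a single stage.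

Back to C5-C8 and N1-C9, the two new bonds. What lengths and bond orders do they show further along the stretch? Once 50% of the stretch of the path in which the bonds change lies behind, the electronic energy at B3LYP-D3(BJ)/def2-SVP in the gas phase has come to 20.7 kcal/mol above the complex of the two partners; C5-C8 measures 2.04 Å (bond order 0.60), N1-C9 measures 2.16 Å (0.47). At 50% of that stretch the path is not yet at its end: the energy there lies 44.1 kcal/mol above the minimum at the product end of the path. Across the step, the calculation gives a -23.4 kcal/mol reaction energy between the minima at the two ends of the path, in electronic energy at B3LYP-D3(BJ)/def2-SVP in the gas phase. With the geometries unchanged, a better level, ωB97M-V/def2-TZVP, gives this step a reaction energy of -32.5 kcal/mol.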